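The question is how high the barrier of the step `CC(C)c1cn[c:5]([N:7]=[N+:9]=[N-:3])[n:1]c1>>CC(C)c1cn[c:5]2[n:7][n:9][n:3][n:1]2c1` stands and what its transition state looks like. The forecaster could see the structures, the bonds that change, the level and the medium, but it could see no number of the calculation. The step drawn here, read from left to right, is an azide-tetrazole ring closure. In the reactant the azide chain of N7, N9 and N3 hangs on C5, and C5 is also bonded to the ring nitrogen N1. N3 is the terminal nitrogen of that chain. The drawn change is one new bond, N1-N3, which joins the terminus to the ring nitrogen. The product has a five-membered ring fused to the six-membered ring, and the isopropyl group stays on the six-membered ring.

The forecaster pictured N3 swinging toward N1 while the azide bends and N1 donates its lone pair to the terminus. It reasoned that the electron-poor ring would make that lone pair less available, and that this would push the barrier upward. The forecaster thought the isopropyl group would help only slightly. It also reasoned that the lowest minimum might be the rotamer with the chain turned toward the other ring nitrogen, and that this would add a little to the barrier, but this was a mistake, since the two ring nitrogens are equivalent by symmetry and the chain can close onto either. The forecaster judged these effects together to arrive at its figure for the barrier. For the transition state, it pictured an azide partly bent and a charge reorganization partly done, so it expected a central transition state. It expected N3 to stand inside contact distance of N1 with the new bond still unfinished.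

For the energies, the level is ωB97M-V/def2-TZVP//B3LYP-D3(BJ)/def2-SVP in the gas phase, the energies are given in electronic energy and a barrier is counted from the reactant at its lowest located minimum, unless something else is named. The calculation locates a transition state with a single imaginary frequency of 308i cm-1. The climb to it comes out as a 23.7 kcal/mol barrier in electronic energy above the reactant at its lowest located minimum at ωB97M-V/def2-TZVP//B3LYP-D3(BJ)/def2-SVP in the gas phase. The blind forecast of 28.0 kcal/mol for the barrier in electronic energy above the reactant at its lowest located minimum at ωB97M-V/def2-TZVP//B3LYP-D3(BJ)/def2-SVP in the gas phase lies 4.3 kcal/mol over the calculated value. Across the whole step there is a reaction energy that comes to -0.2 kcal/mol in electronic energy between the reactant and the product, each at its lowest located minimum at ωB97M-V/def2-TZVP//B3LYP-D3(BJ)/def2-SVP in the gas phase.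

Turning to the new bond, the optimised structure has an N1-N3 distance of 1.94 Å at the transition state. The forecast of 2.05 Å for N1-N3 is 0.11 Å longer than the calculated value and counts as a hit. The finished ring has an N1-N3 distance of 1.35 Å at the product end of the path.

For how far the bonds have come, by bond order is meant the Wiberg bond order in the IAO basis, by charge the IAO charge, at B3LYP-D3(BJ)/def2-SVP. The ring nitrogen holds -0.33 e on N1 at the reactant end of the path, then -0.20 e on N1 at the transition state. The terminal nitrogen holds -0.13 e on N3 at the reactant end of the path, then -0.06 e on N3 at the transition state. The saddle point carries an N1-N3 bond order of 0.47, beside a C5-N7 bond order of 1.20 and an N9-N3 bond order of 2.07. N1-N3 stands at 38% of its change in bond order. Along the path the bonds change in one stage. The blind forecast that the transition state would be central does not hold: this is an early transition state.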